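In the reactant `C#CC[C:3](=C)[CH:2](C)[OH:9]`, C2 is a carbinol carbon: it carries a methyl group, the hydroxyl oxygen O9, the hydrogen H2 and the vinylic carbon C3. C3 in turn bears a terminal methylene group through its double bond and a propargyl chain that ends in an alkyne. The products are `[H]/[O+:9]=[C-:2]/C`, in which C2 keeps only its methyl group and O9, and the enyne `C#CC[CH:3]=C`, in which the former H2 stands on C3.

Reading the two sides against each other gives the bonds that must change. C2-C3 breaks, which separates the two fragments. C2-H2 breaks and C3-H2 forms, so the hydrogen passes from the carbinol carbon to its vinylic neighbour. At the saddle point C2, C3 and H2 form a three-membered ring of reacting atoms, while O9 stands outside that ring and is joined to it through C2-O9. The alkyne, the methylene group and the methyl group keep their bonds as drawn.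

The saddle point and the minima on both sides of it were optimised at B3LYP-D3(BJ)/def2-SVP; every other level enters as a single point on those structures. Two questions are then open. How high is the barrier of this fragmentation? And by how much does the number differ when the energy is evaluated at another level?

On conventions, what follows is electronic energy at B3LYP-D3(BJ)/def2-SVP in the gas phase wherever nothing else is named, with each barrier counted from the minimum at the reactant end of the path.

The shifts come ahead of the absolute values. For this fragmentation, set against B3LYP-D3(BJ)/def2-SVP, M06-2X/def2-TZVP//B3LYP-D3(BJ)/def2-SVP raises the barrier, counted from the minimum at the reactant end of the path, by 6.5 kcal/mol, both in electronic energy in the gas phase. Turning to the remaining level, set against B3LYP-D3(BJ)/def2-SVP, ωB97M-V/def2-TZVP//B3LYP-D3(BJ)/def2-SVP raises the barrier, counted from the minimum at the reactant end of the path, by 5.5 kcal/mol, both in electronic energy in the gas phase.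

As for the barriers themselves, in the same order of levels, with the saddle point and the minima on both sides kept as optimised at B3LYP-D3(BJ)/def2-SVP, the barrier in electronic energy above the minimum at the reactant end of the path in the gas phase comes to 81.6 kcal/mol at B3LYP-D3(BJ)/def2-SVP, 88.1 kcal/mol at M06-2X/def2-TZVP and 87.1 kcal/mol at ωB97M-V/def2-TZVP.

What remains is the energy separating the two ends of the path. At the geometry's own level the calculation gives a reaction energy in electronic energy between the minima at the two ends of the path at B3LYP-D3(BJ)/def2-SVP in the gas phase that comes to 58.6 kcal/mol. The single points on the same minima yield a reaction energy in electronic energy between the minima at the two ends of the path at M06-2X/def2-TZVP//B3LYP-D3(BJ)/def2-SVP in the gas phase that comes to 59.5 kcal/mol. The third value is a reaction energy in electronic energy between the minima at the two ends of the path at ωB97M-V/def2-TZVP//B3LYP-D3(BJ)/def2-SVP in the gas phase that comes to 57.1 kcal/mol.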